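The question is which bonds change when the two molecules of this step react, and what barrier the step carries.

On one side stands `[O-:9][N+:8]#[C:4]Cl`: a chlorine atom sits on C4, C4 is triply bonded to N8, and N8, with a formal positive charge, is bonded to O9, which has a formal negative charge. On the other side stands `[CH2:7]=[C:6](SC)C(=O)OC`: C6 bears a methylthio group, attached through sulfur, and a methyl ester group, attached through its carbonyl carbon, and C6 is doubly bonded to C7, a methylene end with two hydrogens. The reaction as drawn is `Cl[C:4]#[N+:8][O-:9].COC(=O)[C:6](SC)=[CH2:7]>>COC(=O)[C@@:6]1(SC)[O:9][N:8]=[C:4](Cl)[CH2:7]1`. The step drawn here, read from left to right, is a 1,3-dipolar cycloaddition of a nitrile oxide to an alkene.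

Two bonds form. C4-C7 joins the chlorine-bearing carbon to the methylene end, and O9-C6 joins the oxygen to the carbon that bears the sulfur and ester groups. C4-N8 drops to a double bond, and C7-C6 drops to a single bond. At the saddle point the reacting atoms form a ring of five atoms, with the ester's carbonyl group turned s-trans to the reacting C7-C6 double bond.

The product holds a new five-membered ring, made of O9, N8, C4, C7 and C6, and its drawn structure has no formal charges. In it C4 bears the chlorine and a double bond to N8, C7 is a ring methylene group, and C6 bears O9, C7, the methylthio group and the ester group, four different groups, with one configuration drawn at that centre.

Electronic energies in the gas phase, barriers from the complex of the two partners; both levels on geometries from B3LYP-D3(BJ)/def2-SVP. The two molecules first bind to a complex that lies 2.3 kcal/mol below them at B3LYP/def2-SVP; from the separated molecules the saddle point stands at 5.3 kcal/mol: the barriers here count from the complex, where the climb starts. Keep basis-set superposition in mind: with a double-zeta basis, partners that sit close use each other's basis functions, so the complex and the saddle point both come out a few kcal/mol too low relative to the separated molecules. From B3LYP/def2-SVP to B3LYP-D3(BJ)/def2-SVP this step's barrier goes from 7.6 kcal/mol to 6.2 kcal/mol: by -1.4 kcal/mol. For that change the class's median is -2.3 kcal/mol over 1,474 steps computed alike; eight of ten lie between -3.4 kcal/mol and -1.2 kcal/mol; this step lies inside that span. What to allow for on a next step of this class computed alike: 1.1 kcal/mol around the barrier at B3LYP/def2-SVP with the class's median added, as in eight of ten or more of these steps. For this step the sum is 5.3 kcal/mol and the barrier at B3LYP-D3(BJ)/def2-SVP 6.2 kcal/mol: 0.9 kcal/mol apart, within the allowance; without the median added the miss is 1.4 kcal/mol; this step is one of the 1,474 steps counted.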